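`C[C@@H]1[N:1]([CH3:4])[CH2:5]1`

Start with the groups around the reacting atoms: N1 carries a methyl group, C4, and its ring neighbour C5 is a ring methylene, bonded to the third ring atom, a carbon with a methyl group and one hydrogen. The step as drawn: `C[C@@H]1[N:1]([CH3:4])[CH2:5]1>>C[C@@H]1[N+:1]([CH2-:4])=[CH:5]1.[H][H]`. The class of this step gathers steps that start from one molecule, drawn from two public data sets and recomputed alike, in each of which, as here, a hydrogen-hydrogen bond forms, two carbon-hydrogen bonds break and a carbon-nitrogen single bond becomes a double bond. In the steps of one class the same bonds change and the same ones share an atom; the members have at most 7 non-hydrogen atoms.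

The reactant `C[C@H]1[CH2:5][N:1]1[CH3:4]` is a three-membered ring of one nitrogen and two carbons, with a stereocentre at the carbon that bears the ring methyl group. N1 has no hydrogen: its three bonds go to C4 and to both ring carbons. C4 holds three hydrogens and C5 holds two, and each of these carbons is bonded directly to N1, which puts H4 and H5 on two neighbours of one nitrogen. C4-H4 breaks and C5-H5 breaks, and H5-H4 forms in the same step; H4 and H5 end up bonded only to each other, in `[H][H]`. The other product, `[CH2-:4][N+:1]1=[CH:5][C@@H]1C`, has a carbon-nitrogen double bond inside the ring, between N1 and C5, and C5 bears one hydrogen. N1 bears a positive formal charge, and C4, now a methylene end with two hydrogens, bears a negative one. These two charges sit on neighbouring atoms, and the molecule as a whole is neutral.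

Gas phase, electronic energies, barriers from the minimum at the reactant end of the path; the geometries come from B3LYP-D3(BJ)/def2-SVP. The barrier of this step: 80.8 kcal/mol at B3LYP-D3(BJ)/def2-SVP; 89.1 kcal/mol at ωB97M-V/def2-TZVP; the move, +8.3 kcal/mol. Its class, 49 steps computed alike, has a median of +8.4 kcal/mol for that change, with eight of ten from +6.3 kcal/mol to +10.4 kcal/mol: this step lies inside that span. For a next step of this class computed alike, add the class's median to its barrier at B3LYP-D3(BJ)/def2-SVP and allow 2.1 kcal/mol either way for the barrier at ωB97M-V/def2-TZVP: of the steps counted, eight of ten or more bear that out. With nothing added this step's barriers at B3LYP-D3(BJ)/def2-SVP and at ωB97M-V/def2-TZVP lie 8.3 kcal/mol apart; once the median is added the distance is 0.1 kcal/mol (the sum: 89.2 kcal/mol): within the allowance. This step is one of the 49 steps counted.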